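Look at what sits on the reacting atoms in `[CH:7]#[N+:2][NH-:9].Brc1ccc(C[C:6]#[CH:3])cc1>>Brc1ccc(C[c:6]2[nH:9][n:2][cH:7][cH:3]2)cc1`: each of C7, N9 and C3 carries one hydrogen, and C6 carries a methylene group. As drawn, from left to right, this step is a 1,3-dipolar cycloaddition of a nitrile imine to an alkyne. The nitrile imine, `[CH:7]#[N+:2][NH-:9]`, has a formal positive charge on the central N2 and a formal negative charge on N9, and C7 is tied to N2 by a triple bond. The alkyne, `[CH:3]#[C:6]Cc1ccc(Br)cc1`, is terminal: C3 is its end carbon, and C6 is the inner carbon of the triple bond. The methylene on C6 leads to a benzene ring with a bromine para to that methylene. Two bonds form: C7-C3 joins the carbon end of the nitrile imine to the end carbon of the alkyne, and N9-C6 joins the negatively charged nitrogen to the inner alkyne carbon. The product, `Brc1ccc(C[c:6]2[cH:3][cH:7][n:2][nH:9]2)cc1`, is a pyrazole with a five-membered ring running C6, N9, N2, C7, C3, and it carries no formal charges. C7-N2 and C3-C6, triple in the reactants, are ring bonds in the product.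

Every barrier here is an electronic energy at B3LYP-D3(BJ)/def2-SVP; no structure was relaxed in a solvent model: each such model acts on the gas-phase geometries as they are; barriers are heights above the separated molecules. This step has a barrier of 4.2 kcal/mol in the gas phase and one of 5.9 kcal/mol in a conductor-like polarizable continuum model of toluene; the shift with the change of medium is +1.7 kcal/mol. Looking at all 341 counted steps of this class, this change of medium moves the barrier by +1.2 kcal/mol in the median; +0.8 kcal/mol to +1.7 kcal/mol covers eight of ten steps; this step belongs to those counted and lies at the upper edge of that span. If a further step of this class is in question, to get the barrier in the conductor-like model of toluene, add 1.2 kcal/mol to the one in the gas phase; the margin on that is 0.5 kcal/mol, the farthest that the span runs from its median; what the margin covers is the shift's spread among the counted steps, not a model's error. Worked through for this step, 4.2 kcal/mol plus 1.2 kcal/mol equals 5.4 kcal/mol; the calculation in the conductor-like model of toluene gives 5.9 kcal/mol, a distance of 0.5 kcal/mol, inside the margin; without the 1.2 kcal/mol of the rule the gap is 1.7 kcal/mol.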